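We start with what the forecaster had on the board: the two structures, the list of bonds that change, the level and the medium, and no number from any calculation. Let us put up the same thing: `C/[C:9](O)=[CH:7]\[CH:4]=O>>C[C@@H:9](O)[CH:7]=[C:4]=O`.

Read it from left to right. C4 is the carbonyl carbon and carries H4. C7 joins C4 to C9, and C9 bears the hydroxyl and the methyl group. In the drawn product the former H4 stands on C9, and C4 is doubly bonded to both C7 and its oxygen. So C9-H4 forms and C4-H4 breaks, while C4-C7 rises to a double bond and C9-C7 drops to a single bond. The hydrogen travels between two carbons that share C7 as a neighbour, and at the transition state the reacting atoms form a ring of four atoms.

What did the forecaster make of this? It reasoned that a hydrogen migrating across this tight arrangement in a single motion would be electronically disfavoured. The forecaster thought the aldehyde carbon would hold H4 firmly. The forecaster argued that the product would give up the conjugation of the reactant, and it concluded that the step would be uphill. An uphill step should push the transition state toward the product side. For that reason the forecaster expected a late transition state. It expected C4-H4 and C9-H4 to be stretched at that point, with the forming bond already somewhat shorter than the breaking one. It expected the barrier to combine the difficulty of the migration with the uphill character of the step.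

Now to the calculation. Along the path the bonds change in one stage. We need a convention before any energy goes on the board: barriers are counted from the minimum at the reactant end of the path; unless something else is named they are given in electronic energy, in the gas phase, at ωB97M-V/def2-TZVP//B3LYP-D3(BJ)/def2-SVP. For the height of the climb the calculation gives a barrier in electronic energy above the minimum at the reactant end of the path at ωB97M-V/def2-TZVP//B3LYP-D3(BJ)/def2-SVP in the gas phase that comes to 62.0 kcal/mol. The blind forecast of 68.0 kcal/mol for the barrier in electronic energy above the minimum at the reactant end of the path at ωB97M-V/def2-TZVP//B3LYP-D3(BJ)/def2-SVP in the gas phase was 6.0 kcal/mol too high. The same path closes with a reaction energy in electronic energy between the minima at the two ends of the path at ωB97M-V/def2-TZVP//B3LYP-D3(BJ)/def2-SVP in the gas phase that comes to 8.1 kcal/mol.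

Next, the hydrogen in transit. For the bond that breaks, we begin with C4-H4 measuring 1.12 Å at the reactant end of the path and go on to C4-H4 measuring 1.36 Å at the transition state. The forecast of 1.50 Å for C4-H4 was 0.14 Å too long. On the bond that forms, the optimised structure has C9-H4 measuring 1.61 Å. The forecast of 1.45 Å for C9-H4 was 0.16 Å too short. The product structure completes this bond with C9-H4 measuring 1.11 Å at the product end of the path. Side by side on the board, C9-H4 at the transition state, 1.61 Å, is longer than C4-H4, 1.36 Å.

We want a second scale for the same atoms. For that scale and for the charges, by bond order is meant the Wiberg bond order in the IAO basis, by charge the IAO charge, at B3LYP-D3(BJ)/def2-SVP. The two bonds to hydrogen show a bond order of 0.32 for C9-H4 at the transition state and a bond order of 0.50 for C4-H4. The carbon chain shows a bond order of 1.48 for C4-C7 and a bond order of 1.11 for C9-C7.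

The charges come next, atom by atom. The atom in transit shows a charge of 0.07 e on H4 at the reactant end of the path and then a charge of 0.01 e on H4 at the transition state. The carbon it leaves shows a charge of 0.24 e on C4 at the reactant end of the path and then a charge of 0.30 e on C4 at the transition state. The carbon it reaches shows a charge of 0.28 e on C9 at the reactant end of the path and then a charge of 0.33 e on C9 at the transition state.

Now we scale the two bonds to hydrogen against their whole change: C9-H4 stands at 35% of its change in bond order, and C4-H4 stands at 44% of its change in bond order. On average the two forming and breaking bonds stand at 39% of their change in bond order, with a synchronicity of 0.88 at the transition state. The blind forecast that the transition state would be late does not hold: this is an early transition state.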